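Here is what we have on the board: `N#CC/[CH:2]=[S+:3]/[O-:5].CC[C:1]#[C:6]C(=O)OC>>CC[C:1]1=[C:6](C(=O)OC)[C@H:2](CC#N)[S:3][O:5]1`. C2 carries a hydrogen and a cyanomethyl group and is double-bonded to S3, which bears a formal positive charge, and S3 in turn holds O5, with a formal negative charge. On the other partner, C1 carries an ethyl group and C6 carries the ester group, with a triple bond between them. The drawn product holds a five-membered ring. Two new bonds must form, C2-C6 and O5-C1. C2-S3 drops to a single bond, and the triple bond C6-C1 drops to a double bond. As drawn, from left to right, this step is a 1,3-dipolar cycloaddition of a sulfine (a thiocarbonyl oxide) to an alkyne.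

What height should we put on this before any calculation? The forecaster reasoned that an alkyne with an ester group should be a good partner for a reactive sulfine. It thought that the cyanomethyl group would make C2 slightly less nucleophilic and would push the barrier up a little. It argued that the same group would also dampen the conjugation of the dipole and would act in the opposite direction. And what of the energy of the whole step? The forecaster reasoned that turning a triple bond and a dipole into two new sigma bonds should be favourable. It expected the weak sulfur-oxygen single bond and the new ring to take some of that back, and it thought that the lost stabilisation of the sulfine would do the same. It concluded that the step should release energy on balance.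

Let us now turn to the calculation: what follows is electronic energy at ωB97M-V/def2-TZVP on geometries from B3LYP-D3(BJ)/def2-SVP in the gas phase wherever nothing else is named, with each barrier counted from the separated molecules. We start from the bare saddle point, which sits at a barrier of 14.1 kcal/mol in electronic energy above the separated molecules at ωB97M-V/def2-TZVP//B3LYP-D3(BJ)/def2-SVP in the gas phase. On that height, the blind forecast of 17.0 kcal/mol for the barrier in electronic energy above the separated molecules at ωB97M-V/def2-TZVP//B3LYP-D3(BJ)/def2-SVP in the gas phase came out 2.9 kcal/mol too high.

Now we climb the ladder of energies. The first rung brings a barrier of 15.0 kcal/mol in electronic energy with zero-point energy above the separated molecules at ωB97M-V/def2-TZVP//B3LYP-D3(BJ)/def2-SVP in the gas phase. The second rung is a barrier of 14.5 kcal/mol in enthalpy above the separated molecules at ωB97M-V/def2-TZVP//B3LYP-D3(BJ)/def2-SVP in the gas phase. The third rung is a barrier of 29.1 kcal/mol in free energy (harmonic, 1 atm) above the separated molecules at ωB97M-V/def2-TZVP//B3LYP-D3(BJ)/def2-SVP in the gas phase. The treatment of low modes after Grimme gives each vibration an entropy between that of a harmonic oscillator and that of a free rotor, closer to the rotor the softer the vibration, while zero-point energy and enthalpy stay harmonic. With that treatment we have a barrier of 29.5 kcal/mol in free energy (low modes after Grimme, 1 atm) above the separated molecules at ωB97M-V/def2-TZVP//B3LYP-D3(BJ)/def2-SVP in the gas phase. The other standard state gives a barrier of 27.2 kcal/mol in free energy (harmonic, 1 M) above the separated molecules at ωB97M-V/def2-TZVP//B3LYP-D3(BJ)/def2-SVP in the gas phase. Its low-mode counterpart is a barrier of 27.6 kcal/mol in free energy (low modes after Grimme, 1 M) above the separated molecules at ωB97M-V/def2-TZVP//B3LYP-D3(BJ)/def2-SVP in the gas phase.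

Turning to the level of theory, on the geometries optimised at B3LYP-D3(BJ)/def2-SVP, the saddle point's and those of the minima on both sides, the barrier in electronic energy above the separated molecules in the gas phase comes to 3.3 kcal/mol at B3LYP-D3(BJ)/def2-SVP, 12.8 kcal/mol at B3LYP/6-31G(d), 3.4 kcal/mol at B3LYP-D3(BJ)/6-31G(d) and 14.1 kcal/mol at ωB97M-V/def2-TZVP. Set against the level of the geometries, in electronic energy in the gas phase, the change from B3LYP-D3(BJ)/def2-SVP to B3LYP/6-31G(d)//B3LYP-D3(BJ)/def2-SVP raises the barrier, counted from the separated molecules, by 9.6 kcal/mol. In electronic energy in the gas phase, the change from B3LYP-D3(BJ)/def2-SVP to B3LYP-D3(BJ)/6-31G(d)//B3LYP-D3(BJ)/def2-SVP moves the barrier, counted from the separated molecules, by 0.1 kcal/mol, which counts as about the same.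

Where the step ends up is our last question, and the blind forecast of -38.0 kcal/mol for the reaction energy in electronic energy between the separate, relaxed molecules of the two sides at ωB97M-V/def2-TZVP//B3LYP-D3(BJ)/def2-SVP in the gas phase came out 27.9 kcal/mol too high. The path has a reaction energy of -55.5 kcal/mol in electronic energy between the minima at the two ends of the path at ωB97M-V/def2-TZVP//B3LYP-D3(BJ)/def2-SVP in the gas phase. The same path has a reaction energy of -64.2 kcal/mol in electronic energy between the minima at the two ends of the path at B3LYP-D3(BJ)/def2-SVP in the gas phase. The separated molecules give a reaction energy of -65.9 kcal/mol in electronic energy between the separate, relaxed molecules of the two sides at ωB97M-V/def2-TZVP//B3LYP-D3(BJ)/def2-SVP in the gas phase.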